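`COc1ccccc1[CH2:3][CH2:5][S@@:8](C)=[O:4]>>COc1ccccc1[CH:3]=[CH2:5].C[S:8][OH:4]`

`C[S@:8](=[O:4])[CH2:5][CH2:3]c1ccc(Br)cc1>>C[S:8][OH:4].Brc1ccc([CH:3]=[CH2:5])cc1`

One class holds both reactions shown: taken from left to right as drawn, either one is a sulfoxide syn elimination.

What stays the same in both reactions: one molecule on the left-hand side, two on the right-hand side, and the same named atoms in play. On the left of the 2-methoxyphenyl member and of the 4-bromophenyl member stands a sulfoxide whose sulfur, S8, carries a methyl group, O4 and the chain atom C5; C5 is joined to C3, and C3 holds H3 and an aryl ring. On the right stand an alkene with its aryl ring on C3, and a small sulfur compound in which S8 has the methyl group and O4, and O4 holds the former H3. H3-O4 forms. H3-C3 and C5-S8 break. C3-C5 rises to a double bond, and the sulfur-oxygen bond, drawn double on the left, is drawn single on the right. The one changed group is the aryl ring on C3: 2-methoxyphenyl in the one member, 4-bromophenyl in the other. On both sides it sits directly on C3, an atom whose bonds change. The methoxy group stands on the ring carbon next to the one bound to C3, the bromine on the ring carbon opposite that one, further off.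

Lower means further towards the negative; at 1.0 kcal/mol or less apart, two reaction energies are too close to call; the level B3LYP-D3(BJ)/def2-SVP and the gas phase are common to the four reaction energies; both reaction energies are defined alike: the difference between the separate, relaxed molecules of the two sides, with the left-hand side subtracted; the structures of reactants and products were optimised once, at B3LYP-D3(BJ)/def2-SVP, and their harmonic frequencies come from that level too; each free energy is that of ideal gases at 1 atm and 298.15 K; two product molecules have more free motion than the one reactant had, and only the free energy counts that gain of entropy. For the reaction energy in electronic energy the calculation returns 12.2 kcal/mol for the 2-methoxyphenyl member and 10.9 kcal/mol for the 4-bromophenyl member: the 4-bromophenyl member is lower in reaction energy by 1.3 kcal/mol. In free energy, -3.5 kcal/mol is computed as the reaction energy of the 2-methoxyphenyl member, -4.6 kcal/mol as that of the 4-bromophenyl member; the 4-bromophenyl member's reaction energy is the lower of the two, by 1.1 kcal/mol. The 4-bromophenyl member's reaction energy less the 2-methoxyphenyl member's equals the energy of an exchange on paper, in which the 4-bromophenyl member's reaction runs forwards and the 2-methoxyphenyl member's backwards. On going from electronic energy to free energy the reaction energy of the 2-methoxyphenyl member shifts by -15.7 kcal/mol, the one of the 4-bromophenyl member by -15.5 kcal/mol; the difference was -1.3 kcal/mol and becomes -1.1 kcal/mol: a change of 0.2 kcal/mol. For this class the count runs over 80 pairs, which draw on 76 reactions: the median sizes are 15.6 kcal/mol for the shift of a reaction energy and 0.8 kcal/mol for the change of a difference; in eight pairs out of ten the change stays at 1.4 kcal/mol or less; a lower member can be named in electronic energy in 46 pairs: in free energy the same member is lower in 36, the other in none, and the call is too close in 10; the pairs counted for the class include this pair. For one more pair from the class, take the difference as it stands in electronic energy and use that value in free energy: eight pairs out of ten stay within 1.4 kcal/mol; in 36 of the 46 ranked pairs the lower member stays the same; for a single reaction energy the median shift is 15.6 kcal/mol: at least twice a difference's 0.8 kcal/mol; the 1.4 kcal/mol reflects how the differences scatter, not how accurate the harmonic treatment is. The rule, applied to this pair, misses by 0.2 kcal/mol, within the 1.4 kcal/mol allowed; the 4-bromophenyl member stays the lower member, in electronic energy and in free energy.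

How often such an estimate holds was counted on some computed cases of the class; for further cases it may hold less often.

The def2-SVP basis is too small for the bonds of oxidised sulfur. With the geometries unchanged, a better level, ωB97M-V/def2-TZVP, gives electronic reaction energies of +20.0 kcal/mol for the 2-methoxyphenyl member and +18.2 kcal/mol for the 4-bromophenyl member. In free energy that makes +4.3 kcal/mol for the 2-methoxyphenyl member and +2.7 kcal/mol for the 4-bromophenyl member, which is uphill, not downhill.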